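Which bond has to be made and which has to be broken in `C[C:6](=[O:7])[N:1](C)[Si:5](C)(C)c1ccco1>>C/[C:6]([O:7][Si:5](C)(C)c1ccco1)=[N:1]\C`?

The step drawn here, read from left to right, is a 1,3-shift of a silyl group from nitrogen to oxygen.

Si5-O7 forms, and Si5-N1 breaks. These are the two bonds that the drawing shows as made and broken, and both belong to Si5. On each side of the arrow, Si5 holds four substituents: three are the same on both sides, and the fourth is N1 on the left and O7 on the right.

What is the starting molecule? It is an amide, `C[C:6](=[O:7])[N:1](C)[Si:5](C)(C)c1ccco1`. C6 bears a methyl group, a double bond to O7 and a single bond to N1. N1 has three neighbours: C6, a methyl group and Si5. It carries no hydrogen.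

What else sits on the silicon? Si5 bears two methyl groups and a furan ring. That ring has five atoms, one of them oxygen, and it is joined to Si5 through the ring carbon next to its oxygen. The ring oxygen is a different atom from O7. None of these three groups has a bond that changes in the step as drawn.

What is new in the product, `C/[N:1]=[C:6](\C)[O:7][Si:5](C)(C)c1ccco1`? N1-C6 rises to a double bond, and C6-O7 drops to a single bond. N1 now bears C6 and its methyl group, with silicon gone from it. O7 now links C6 to Si5. C6 keeps its methyl group, and the amide has become a silyl imidate.

Both barriers count from the reactant at its lowest located minimum, at B3LYP-D3(BJ)/def2-SVP in the gas phase, with geometries and harmonic frequencies of that level; in this class one molecule passes through the saddle point.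

The energy that vibrations keep at absolute zero, the zero-point energy, differs between starting point and saddle point: that difference is added.

17.1 kcal/mol in electronic energy, 16.6 kcal/mol with zero-point energy: a correction of -0.5 kcal/mol.

104 reactions of the class are counted: their median correction is -0.5 kcal/mol, and four of five run from -0.8 kcal/mol to -0.3 kcal/mol.

For a further reaction of the class: its electronic barrier less 0.5 kcal/mol, margin 0.3 kcal/mol: enough in at least four of five counted reactions.

17.1 kcal/mol less 0.5 kcal/mol leaves 16.6 kcal/mol; computed: 16.6 kcal/mol; the gap, 0.0 kcal/mol, lies inside the margin.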